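The bonds that have to be made and broken can be named from the atom labels of the reaction as drawn: `COC(=O)[C:6]1=[CH:9][C@H:2]2CC(C)(C)[C@@H:4]1[O:3][C:1]2=O>>COC(=O)[C:6]1=[CH:4]C(C)(C)C[CH:2]=[CH:9]1.O=[C:1]=[O:3]`. The step drawn here, read from left to right, is a retro-Diels-Alder loss of carbon dioxide from the bicyclic adduct of a 2-pyrone and an alkene.

Two bonds break, C2-C1 and C4-O3, and the drawing shows no bond forming between atoms that are unbonded in the reactant. The reactant, `COC(=O)[C:6]1=[CH:9][C@H:2]2CC(C)(C)[C@@H:4]1[O:3][C:1]2=O`, is a bridged lactone. C2 and C4 are its bridgehead carbons, and three bridges of two atoms each join them. C9 and C6 make up the bridge with the ring double bond. A methylene group and a carbon with two methyl groups make up the second. C1 and O3, the carbonyl carbon and the ring oxygen of the lactone, make up the third. Any two of these bridges, with the bridgehead carbons, form a six-membered ring. C6 bears the methyl ester group, and C9 bears one hydrogen. C2 has one hydrogen and is bonded to the methylene group. C4 has one hydrogen and is bonded to the carbon with the two methyl groups. C1 carries a carbonyl oxygen besides O3.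

Two molecules stand on the product side. One is the six-membered carbocycle `COC(=O)[C:6]1=[CH:4]C(C)(C)C[CH:2]=[CH:9]1`, a diene. In it, C2-C9 rises to a double bond, C6-C4 rises to a double bond, and C9-C6 drops to a single bond that links those two double bonds. The other is carbon dioxide, `O=[C:1]=[O:3]`, built from C1, O3 and the carbonyl oxygen. Here O3-C1 rises to a double bond.

The comparison is of electronic energies in the gas phase; the geometries come from B3LYP-D3(BJ)/def2-SVP and stay the same at both levels; reaction energies are differences between the separate, relaxed molecules of the two sides. From M06-2X/def2-TZVP to ωB97M-V/def2-TZVP this step's reaction energy goes from -2.9 kcal/mol to -1.1 kcal/mol, a shift of +1.8 kcal/mol. In this class, with 384 steps counted, the shift has its median at +1.8 kcal/mol; +1.4 kcal/mol to +2.4 kcal/mol holds eight of ten; this step, one of those counted, lies inside that span. As to a further step of the class, the class's rule gives that step's reaction energy at ωB97M-V/def2-TZVP as the one at M06-2X/def2-TZVP plus 1.8 kcal/mol; 0.6 kcal/mol is the margin, that span's farthest reach from its median; the margin is on the shift between the two levels alone, not on how accurate either level is. Worked on this step, -2.9 kcal/mol plus 1.8 kcal/mol makes -1.1 kcal/mol: the value at ωB97M-V/def2-TZVP, to the tenth.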